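Note to self, start with the blind view. The forecaster could see the two structures, the bonds marked to change, the level, the medium and what was being asked. Any number from the calculation was hidden from it. I start from the same drawing:

`C/[C:8](=[CH:2]/[C:1](C(F)(F)F)=[O:4])[O:6][C:5](=O)c1ccncc1>>C[C:8](/[CH:2]=[C:1](/C(F)(F)F)[O:4][C:5](=O)c1ccncc1)=[O:6]`

The step drawn here, read from left to right, is a 1,5-shift of an acyl group between the two oxygens of an enol ester of a 1,3-dicarbonyl compound.

Reading the left side: C8 carries the methyl group and O6, and O6 is bonded to C5, the carbonyl carbon that bears the pyridine ring. C8 is doubly bonded to C2, C2 is joined to C1, and C1 carries the trifluoromethyl group and the ketone oxygen O4. On the right side, the group on C5 sits on O4, and O6 has become the ketone oxygen on C8. So O4-C5 forms and O6-C5 breaks. In the chain between the two oxygens, C1-C2 rises to a double bond and C2-C8 drops to a single bond. O4-C1 drops to a single bond and C8-O6 rises to a double bond. The methyl group stays on C8, the trifluoromethyl group stays on C1, and the pyridine ring stays on C5.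

Now the forecast. The forecaster reasoned that the trifluoromethyl group would strongly destabilize the ketone next to it. It judged the methyl ketone on the other side to be comfortable. From that it expected the product to lie below the reactant, and it concluded that the transition state should be early. The forecaster reasoned that O4 would be a weak nucleophile, so the new O4-C5 bond should still be long at the saddle point. O6-C5 was expected to be only moderately stretched from its ester value. The forecaster thought the pyridine ring would make C5 more electrophilic, and that this would help the approach of O4. It expected that help and the driving force to keep the barrier in check.

Now the calculation. The path has a single stage, and the saddle point carries a single imaginary frequency of 387i cm-1. The breaking bond starts from O6-C5 measuring 1.38 Å at the reactant end of the path. At the saddle point the optimised structure has O6-C5 measuring 1.77 Å at the transition state, and the forecast of 1.78 Å for O6-C5 came out 0.01 Å too long, which counts as a hit. The new bond enters with O4-C5 measuring 1.77 Å. The forecast of 2.00 Å for O4-C5 came out 0.23 Å too long. O4-C5 at the transition state, 1.77 Å, and O6-C5, 1.77 Å, are about the same. The path closes on O4-C5 measuring 1.39 Å at the product end of the path.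

Lengths alone leave out the electrons, so bond orders next. By bond order is meant the Wiberg bond order in the IAO basis, by charge the IAO charge, at B3LYP-D3(BJ)/def2-SVP. The saddle point has a bond order of 0.45 for O4-C5 at the transition state beside a bond order of 0.45 for O6-C5. Inside the chain, the same structure shows a bond order of 1.41 for C1-C2 and a bond order of 1.30 for C2-C8. The two bonds from the chain to its oxygens come with a bond order of 1.44 for C8-O6 and a bond order of 1.40 for O4-C1.

What do the atoms around the moving group carry? The oxygen that lets go has -0.32 e on O6 at the reactant end of the path, set against -0.38 e on O6 at the transition state. The carbon in transit has 0.52 e on C5 at the reactant end of the path, set against 0.53 e on C5 at the transition state.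

How far along is the saddle point? O4-C5 has covered 46% of the way to its product bond order, and O6-C5 has covered 54% of the way to its product bond order. The motion tells a matching tale in numbers: O4-C5 makes up 49% of the stretching of the two forming and breaking bonds in the imaginary mode, and O6-C5 makes up 51% of the stretching of the two forming and breaking bonds in the imaginary mode. The two forming and breaking bonds have made 50% of their change in bond order on average at the transition state. The blind forecast that the transition state would be early does not hold: the saddle point is central.

Energies come last in these notes. For the convention: unless something else is named, an energy here is a free energy (low modes after Grimme, 1 atm) at ωB97M-V/def2-TZVP on geometries from B3LYP-D3(BJ)/def2-SVP in the gas phase, and a barrier is counted from the minimum at the reactant end of the path. The two ends of the path are linked by a reaction energy in free energy (low modes after Grimme, 1 atm) between the minima at the two ends of the path at ωB97M-V/def2-TZVP//B3LYP-D3(BJ)/def2-SVP in the gas phase that comes to -0.2 kcal/mol. The climb between them comes out as a 16.8 kcal/mol barrier in free energy (low modes after Grimme, 1 atm) above the minimum at the reactant end of the path at ωB97M-V/def2-TZVP//B3LYP-D3(BJ)/def2-SVP in the gas phase. The blind forecast of 22.0 kcal/mol for the barrier in free energy (low modes after Grimme, 1 atm) above the minimum at the reactant end of the path at ωB97M-V/def2-TZVP//B3LYP-D3(BJ)/def2-SVP in the gas phase came out 5.2 kcal/mol too high.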